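Read as drawn, `COC(=O)C[N+:8](=[CH2:1])[O-:7].O=C1OC[CH:6]=[CH:9]1>>COC(=O)C[N:8]1[CH2:1][C@H:9]2C(=O)OC[C@H:6]2[O:7]1` has a nitrogen, N8, that carries a formal positive charge and three neighbours: the methylene carbon C1 by a double bond, the oxygen O7 with its formal negative charge, and a methylene group bearing a methyl ester. The step drawn here, read from left to right, is a 1,3-dipolar cycloaddition of a nitrone to an alkene. The nitrone is `[CH2:1]=[N+:8]([O-:7])CC(=O)OC`. C1 bears two hydrogens, and the ester group stands one carbon away from N8, outside the reacting atoms. The alkene `O=C1[CH:9]=[CH:6]CO1` is an unsaturated lactone, a five-membered ring made of the ring oxygen, the carbonyl carbon, a methylene carbon and the two alkene carbons. C9 and C6 each carry one hydrogen. C9 is bonded to the lactone carbonyl carbon, and C6 to the ring methylene carbon, which in turn bears the ring oxygen. Two bonds form between the two molecules: C1-C9 joins the carbon end of the nitrone to the alkene carbon beside the carbonyl, and O7-C6 joins the nitrone oxygen to the alkene carbon beside the ring methylene. C1-N8 drops to a single bond, and C9-C6 drops to a single bond. At the saddle point the reacting atoms C1, C9, C6, O7 and N8 form a ring of five atoms, and the shape is exo. The product `COC(=O)C[N:8]1[CH2:1][C@H:9]2C(=O)OC[C@H:6]2[O:7]1` holds a new five-membered ring of N8, C1, C9, C6 and O7, which shares C9-C6 with the lactone; it bears no formal charges, N8 keeps the ester side chain, and C9 and C6 are stereocentres with one hydrogen each. Barriers from the complex of the two partners, in electronic energy, in the gas phase, on geometries optimised at B3LYP-D3(BJ)/def2-SVP. Counted from the separated molecules this step's barrier at B3LYP-D3(BJ)/def2-SVP is 0.7 kcal/mol: the two first bind to a complex 11.5 kcal/mol below them, and it is from that complex that the climb to the saddle point starts; so the barriers here count from it. The depth of the complex is no sharp number here: in a double-zeta basis close partners borrow each other's basis functions, and that lowers both the complex and the transition state by a few kcal/mol against the separated molecules. From B3LYP-D3(BJ)/def2-SVP to ωB97M-V/def2-TZVP this step's barrier goes from 12.2 kcal/mol to 15.3 kcal/mol: by +3.1 kcal/mol. In its class, 386 steps computed alike, the same change comes to +2.8 kcal/mol in the median and to between +1.4 kcal/mol and +4.1 kcal/mol in eight of ten: this step lies inside that span. Add the class's median to a barrier at B3LYP-D3(BJ)/def2-SVP: in eight of ten or more of these steps the sum lay within 1.4 kcal/mol of the barrier at ωB97M-V/def2-TZVP; on a next step of the class allow for as much. For this step the sum is 15.0 kcal/mol and the barrier at ωB97M-V/def2-TZVP 15.3 kcal/mol: 0.3 kcal/mol apart, within the allowance; with nothing added the two barriers lie 3.1 kcal/mol apart; this step is one of the 386 steps counted.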